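The groups that matter can be read straight off the drawing: `FC(F)(F)[C:4]([CH:3]=[CH2:8])=[CH2:1].COC(=O)[C:2](Cl)=[CH2:7]>>COC(=O)[C@@:2]1(Cl)[CH2:1][C:4](C(F)(F)F)=[CH:3][CH2:8][CH2:7]1`. The trifluoromethyl group stands on C4, an inner carbon of an open-chain diene whose four carbons run in the order C1, C4, C3, C8. C1 and C8 are its two methylene ends, and C3, the other inner carbon, carries one hydrogen. Its double bonds lie between C1 and C4 and between C3 and C8. The other molecule is a methyl ester with a double bond between C7 and C2. C7 is a methylene end with no group on it, while C2 carries a chlorine atom and a methoxycarbonyl group on the same carbon. The path taken here has the endo shape, with the methoxycarbonyl group as the reference group, and that group is s-cis. The reacting atoms form a ring of six atoms at the transition state. C8-C7 forms between the two unsubstituted methylene ends, and C1-C2 forms between the remaining diene end and the carbon with the chlorine atom. C7-C2, C4-C1 and C8-C3 each drop to a single bond, and C3-C4 rises to a double bond. What is new in the product is a ring of six carbons, and C2 now has chlorine, the ester carbon, C1 and C7 as its four neighbours.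

This reaction's class has a card (the numbers of one class's reactions, counted together), which rests on 32 reactions of our own computing; each is, as drawn, a Diels-Alder reaction; they all pair itaconic anhydride with a 1-substituted or 2-substituted open-chain diene, or a monosubstituted or 1,1-disubstituted alkene with a 2-substituted one; for each the path counted is the one that puts the dienophile's carbonyl group on its double bond endo (under the diene, towards its two inner carbons) and places the carbon that bears it 1,3 to the diene's substituted carbon on the new ring. A barrier counts from the separated molecules; all energies are electronic, at ωB97M-V/def2-TZVP//B3LYP-D3(BJ)/def2-SVP in the gas phase. Half of the card's barriers lie under 17.0 kcal/mol, half over it; the middle eight tenths reach from 14.7 kcal/mol to 19.2 kcal/mol. For a member left out, the estimate by the others' median lies 1.8 kcal/mol from its calculated barrier on the mean; it comes within two kcal/mol for 59% of the members. The card's estimate for this reaction, made without it, comes to 17.3 kcal/mol. This reaction's barrier from the calculation itself is 15.1 kcal/mol. That lies inside the span of the card's middle eight tenths. The estimate is 2.2 kcal/mol too high; this miss is about as large as the card's mean error, 1.8 kcal/mol. The card tells the two forming bonds by their length: in each of its reactions the shorter one and the longer one; at the saddle point, the shorter forming bond (C8-C7 here) measures 2.03 Å to 2.13 Å in eight of ten of the card's reactions, 2.09 Å by the card's estimate and 2.09 Å in the calculation; the longer forming bond (C1-C2 here) measures 2.41 Å to 2.57 Å in eight of ten of the card's reactions, 2.48 Å by the card's estimate and 2.47 Å in the calculation.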